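Two bonds form in `CC(=O)[C:4]#[N+:8][O-:6].FC(F)(F)[C:1]#[C:7]C(F)(F)F>>CC(=O)[c:4]1[n:8][o:6][c:7](C(F)(F)F)[c:1]1C(F)(F)F`: C4-C1 and O6-C7. As drawn, nothing breaks outright, so the job is to read where the new links go.

Left side, taken one partner at a time. In `CC(=O)[C:4]#[N+:8][O-:6]` an acetyl group sits on C4, C4 is triple-bonded to N8, and N8 is bonded to O6. N8 carries the formal plus charge and O6 the formal minus charge. The chain C4, N8, O6 therefore has C4 and O6 as its two ends. In `FC(F)(F)[C:1]#[C:7]C(F)(F)F` a triple bond joins C1 and C7, and each of these carbons bears a trifluoromethyl group. Both alkyne carbons carry the same group, so which of them takes C4 is a matter of labelling alone.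

Right side: `CC(=O)[c:4]1[n:8][o:6][c:7](C(F)(F)F)[c:1]1C(F)(F)F` has a five-membered ring running C4, N8, O6, C7, C1, with the acetyl group on C4 and a trifluoromethyl group on each of C7 and C1. Both formal charges are gone. C4-N8 and C1-C7, triple bonds on the left, are ring bonds on the right.

The step drawn here, read from left to right, is a 1,3-dipolar cycloaddition of a nitrile oxide to an alkyne. At the saddle point the reacting atoms form a ring of five atoms.

The saddle point and the minima on both sides were optimised at B3LYP-D3(BJ)/def2-SVP, and every other level here is a single point on those structures. Open for me: how high is the barrier at the level of the optimisation, what is the reaction energy there, and how far do these numbers differ at the other levels?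

What follows is electronic energy at B3LYP-D3(BJ)/def2-SVP in the gas phase, with each barrier counted from the separated molecules, wherever nothing else is named. For the climb to the saddle point, the calculation has a barrier that comes to 6.8 kcal/mol in electronic energy above the separated molecules at B3LYP-D3(BJ)/def2-SVP in the gas phase. Across the whole step, the relaxed minima give a -85.2 kcal/mol reaction energy in electronic energy between the separate, relaxed molecules of the two sides at B3LYP-D3(BJ)/def2-SVP in the gas phase.

Take M06-2X/6-31G(d) on those structures. The saddle point here stands at a barrier that comes to 8.3 kcal/mol in electronic energy above the separated molecules at M06-2X/6-31G(d)//B3LYP-D3(BJ)/def2-SVP in the gas phase. The whole step comes out with a -95.4 kcal/mol reaction energy in electronic energy between the separate, relaxed molecules of the two sides at M06-2X/6-31G(d)//B3LYP-D3(BJ)/def2-SVP in the gas phase. From B3LYP-D3(BJ)/def2-SVP to M06-2X/6-31G(d)//B3LYP-D3(BJ)/def2-SVP the barrier, counted from the separated molecules, rises by 1.5 kcal/mol; both barriers are in electronic energy in the gas phase.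

Then PBE0-D3(BJ)/def2-TZVP, again on those structures. This single point places the saddle point at a barrier that comes to 9.9 kcal/mol in electronic energy above the separated molecules at PBE0-D3(BJ)/def2-TZVP//B3LYP-D3(BJ)/def2-SVP in the gas phase. For the whole step it yields a -87.3 kcal/mol reaction energy in electronic energy between the separate, relaxed molecules of the two sides at PBE0-D3(BJ)/def2-TZVP//B3LYP-D3(BJ)/def2-SVP in the gas phase. From B3LYP-D3(BJ)/def2-SVP to PBE0-D3(BJ)/def2-TZVP//B3LYP-D3(BJ)/def2-SVP the barrier, counted from the separated molecules, rises by 3.1 kcal/mol; both barriers are in electronic energy in the gas phase.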